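Two bonds change on this palladium centre, one made and one broken, and the whole step can be read from this drawing: `[Pd:6](<-[P:3](C1CCCCC1)(c1ccccc1-c1c(cccc1OC)OC)C1CCCCC1)([CH2:4][CH2:1]c1ncnc2n(cnc12)-c1cc(CO)ccc1)[Cl:2]>>[PdH:6]<-1(<-[P:3](c2c(cccc2)-c2c(OC)cccc2OC)(C2CCCCC2)C2CCCCC2)([Cl:2])<-[CH2:4]=[CH:1]1c1ncnc2c1ncn2-c1cc(CO)ccc1`. In the drawing Pd6-H1 forms while C1-H1 breaks; C1 joins Pd6 as part of the bound alkene. The step is the loss of a beta hydrogen from a palladium alkyl to the metal. Everything below concerns this one metal centre and the three points along its path. Energies and geometries are those of a neural network potential, OrbMol v2.

Begin with what sits on the metal. In the starting complex Pd6 holds a dimethoxybiphenylyl dicyclohexylphosphine and chloride. On the drawing, P3 carries two cyclohexyl rings and a phenyl ring, and the next ring carbon of that phenyl ring holds a second phenyl ring with two methoxy groups. The remaining partner on Pd6 is a two-carbon chain: C4 is a methylene group tied to the metal, and C1 carries H1 and a purine, attached through a carbon of its six-membered ring. The five-membered ring of that purine bears, on a nitrogen, a phenyl ring with a hydroxymethyl group. These rings stay as drawn from start to end. The atoms that take part are H1, which travels from C1 to Pd6, and the C4-C1 pair, which ends as an alkene held side-on.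

The drawing leaves some matters open. Where does H1 stand at the start? The drawing omits it, but at the start H1 and C1 are already held by Pd6, an agostic contact. Which ligand faces which around Pd6? At the start C4 stands across Pd6 from P3, at the end the former H1 from Cl2, and no rearranged form was calculated.

How far has H1 travelled by the transition state? In the first minimum C1-H1 is 1.20 Å, at the saddle point 1.63 Å. At the transition state Pd6-H1 is 1.56 Å, in the second minimum 1.52 Å. What do the two carbons do on the metal meanwhile? Pd6-C1 moves from 2.31 Å in the first minimum to 2.25 Å at the saddle point. Pd6-C4 is 2.01 Å in the first minimum, 2.12 Å at the saddle and 2.35 Å in the second minimum. Does the chain take on its alkene form at the same pace? C4-C1 measures 1.40 Å at the saddle, against 1.47 Å in the first minimum and 1.35 Å in the second minimum. And the two ligands that stay on the metal throughout? Pd6-P3 moves from 2.43 Å through 2.36 Å at the transition state to 2.28 Å. At the saddle point Pd6-Cl2 comes to 2.39 Å; it is 2.34 Å in the first minimum and 2.44 Å in the second minimum.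

OrbMol v2 was fitted to ωB97M-V/def2-TZVPD; a small network trained at that level on like steps corrected its electronic energies. Now for the energies of the three points. Energies are gas-phase electronic energy, counted from the starting minimum. The path from the first minimum passes through a saddle point 2.2 kcal/mol above the start. One initial conformer lies behind the barrier. The second minimum sits 2.8 kcal/mol below the first. One barrier of the step, forward or back, is near the error of the method. Zero-point energy is missing from the electronic energies, while a hydrogen moves in this step. This is a single step of the cycle, from a complex taken as already formed.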